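Which bonds have to be made and broken in `CCC(=O)[C@H:6]([C:9]#[CH:2])[O:7][S:5]C>>CCC(=O)[CH:6]=[C:9]=[CH:2][S@:5](C)=[O:7]`? C2-S5 has to form and C6-O7 has to break. Start with the reactant, `[CH:2]#[C:9][C@H:6]([O:7][S:5]C)C(=O)CC`. What does C6 carry? It is a stereocentre bearing one hydrogen, the propanoyl ketone group, the alkyne through C9, and O7. O7 is bonded to S5, and S5 carries a methyl group, so the reactant holds a chain of single bonds from C6 through O7 to S5. At the other end of the alkyne stands C2, a terminal carbon with its one hydrogen.

Now turn to the product, `CCC(=O)[CH:6]=[C:9]=[CH:2][S@:5](C)=[O:7]`. What has become of the sulfur? S5 carries the methyl group, O7 and C2, and it is drawn as a sulfoxide, so O7-S5 rises to a double bond. And the carbon chain? C9-C6 rises to a double bond, and C2-C9, a triple bond as drawn in the reactant, drops to a double bond. You now have an allene running through C6, C9 and C2, with the ketone group on C6 and the sulfur on C2. The drawn product marks S5 as a stereocentre.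

Count what changes: one bond forms, one breaks, and three change their order. Which atoms do you need for all of that? You need C2, C9, C6, O7 and S5. The optimised saddle point has these reacting atoms in a ring of five atoms, and there the carbonyl group of the ketone is s-cis to the forming C9-C6 double bond.

Energies are electronic, at B3LYP-D3(BJ)/def2-SVP; the barrier is counted from the minimum at the reactant end of the path; each number in a solvent rests on single points at the gas-phase geometries and is set against the gas phase; 0.5 kcal/mol or less counts as about the same. The calculation gives this step a barrier of 15.2 kcal/mol in the gas phase. For acetonitrile, the conductor-like model raises the barrier by 1.5 kcal/mol; SMD raises it by 1.5 kcal/mol. The methyl group on S5 stays on S5 from one end of the step to the other. For toluene, the conductor-like model raises the barrier by 0.8 kcal/mol; SMD raises it by 0.4 kcal/mol: the second counts as about the same as in the gas phase. The carbonyl group of the ketone is drawn unchanged on both sides of the reaction. Acetonitrile leaves the barrier 0.7 kcal/mol above where toluene leaves it, both in the conductor-like model. Charges are IAO charges. The labelled atoms are, as drawn, C2, S5, C6, O7 and C9, and the bonds that change at them are C2-S5, C6-O7, C9-C6, O7-S5 and C2-C9. Signs aside, the labelled atoms bear 0.45 e more charge at the transition state than at the reactant end of the path. Of every 100 steps computed alike whose labelled atoms bear over 0.10 e more charge, signs aside, at the transition state, acetonitrile in the conductor-like model lowers the barrier in 64, leaves it about the same in 21 and raises it in 15: this step is one of the 15 with the higher barrier; in SMD acetonitrile raises this step's barrier.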